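The forecaster thought first of a ring of six reacting atoms that pushes out a hydrogen molecule. The reactant is `O[C@H]1[C@H]2CO[C@@H]12`, with labels `O1[C@H]2[C@@H:6]([OH:9])[C@H:2]2[CH2:3]1`. It carries a hydroxyl group on C6, which is one corner of a three-membered carbon ring, and C3 is the methylene carbon next to the ring oxygen. Reading the drawn structures, O9-H9 breaks, C3-H3 breaks, C6-C2 breaks and H9-H3 forms. In the product `[O:9]=[CH:6][C@H]1[CH:2]=[CH:3]O1`, C6 and O9 make up an aldehyde group, and C2 and C3 share the double bond of a four-membered ring that holds one oxygen. The other product is `[H][H]`.

The forecaster reasoned that opening the three-membered ring should make the fragmentation cheaper. It thought that the hydroxyl group on the ring carbon should help this kind of cleavage. Against that, the forecaster argued that the small unsaturated ring of the product would be costly to make. It reasoned that two strong bonds to hydrogen would have to be paid for, while it mistakenly took the return to be only the new bond between the hydrogens and a carbonyl double bond, though the step also makes the double bond between C2 and C3. The forecaster judged that loss of hydrogen through such a six-membered array should be expensive in general. It thought that the rigid bicyclic frame would bring the two hydrogens near each other but could give only so much. From this the forecaster concluded that the barrier would be high, though it expected it to be lower than for an analogue lacking the small ring. For the geometry, the forecaster pictured a new bond between the hydrogens that should be stretched beyond its final length. It expected the bond from oxygen to hydrogen to be lengthened. The forecaster concluded that the transition state would be central.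

The energies at B97-D3/def2-mSVP are enthalpies in the gas phase, each side as the set optimised it, the molecules of a side together as one complex: the energies and the saddle point come from the data set of Grambow, Pattanaik and Green, which checked that the motion of the imaginary mode fits the bonds that change and reports no path followed down from the saddle point. Ours, at B3LYP-D3(BJ)/def2-SVP on the set's geometries, are the bond orders (Wiberg, IAO basis), the IAO charges and any energy named at that level.

The four bonds that form or break come next. For the saddle point the calculation gives lengths of 0.94 Å for H9-H3 and 1.56 Å for C3-H3 and 1.96 Å for C6-C2 and 1.31 Å for O9-H9 at the transition state. For comparison, the calculation gives O9-H9 measuring 0.98 Å in the reactant and C6-C2 measuring 1.52 Å. The hydrogen molecule shows H9-H3 measuring 0.75 Å in the products' complex. On how much of its change each bond has made: H9-H3 has made 46% of its change in bond order at the transition state, and O9-H9 has made 54% of its change in bond order. For the two bonds at carbon: C3-H3 has made 60% of its change in bond order, and C6-C2 has made 51% of its change in bond order. As an average, the four forming and breaking bonds have made 53% of their change in bond order on average, and the calculation gives a synchronicity of 0.95 at the transition state. The two bonds that take on double-bond character show a C2-C3 bond order of 1.34 at the transition state and an O9-C6 bond order of 1.41. The two hydrogens differ in charge: the calculation gives a charge of -0.07 e on H3 and a charge of 0.19 e on H9.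

Now the energies. The calculation gives a 45.8 kcal/mol barrier above the reactant. For the whole step it gives a reaction energy that comes to 4.3 kcal/mol. For the way back it gives a reverse barrier of 41.5 kcal/mol above the products' complex.

On the barrier: the blind forecast of 55.0 kcal/mol for the barrier was 9.2 kcal/mol too high. On the new bond between the hydrogens: the blind forecast of 1.00 Å for H9-H3 at the transition state was 0.06 Å too long, which counts as a hit. On the bond from oxygen to hydrogen: the forecast of 1.25 Å for O9-H9 was 0.06 Å too short, which counts as a hit. On the position of the saddle point: the blind forecast that the transition state would be central holds: this is a central transition state.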